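Question: for the step `O=C(N(C[CH:4]=[CH2:8])c1c(c(/C=C2/c3c(NC2=O)ccc(F)c3)[nH][c:1]1)C)[C@@H]1CCCN1>>O=C(N1C[C@H:4]([CH2:8])[c:1]2[nH]c(c(C)c21)/C=C1/c2cc(F)ccc2NC1=O)[C@H]1NCCC1`, which bonds change at C1, C4 and C8, and what does the step cost in energy?

Answer: C1 is a carbon of the pyrrole ring and carries no hydrogen in the reactant. One neighbour of C1 is the ring nitrogen with its hydrogen; the other is the ring carbon that bears the amide nitrogen. That amide nitrogen holds the acyl group of the proline unit and the allyl chain, whose methylene group is bonded to C4. C4 carries one hydrogen and a double bond to C8, the terminal methylene carbon. The two remaining ring carbons bear a methyl group and the alkene arm to the fluorinated lactam.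

Comparing the two drawn sides, C4-C1 forms. C8-C4 becomes single, and C8 in the product is a methylene group bonded to C4 alone. The change drawn is an attack of an aryl radical on an allyl group that makes a five-membered ring.

Two questions stand open: how long is C4-C1 in the transition structure, and how far has C8-C4 stretched there? The calculation places the two ring-closing atoms at a C4-C1 distance of 2.25 Å at the saddle point, and the product structure has C4-C1 measuring 1.50 Å at the product end. The alkene bond shows C8-C4 of length 1.32 Å at the start of the path, a C8-C4 distance of 1.35 Å at the saddle point and a C8-C4 distance of 1.48 Å at the product end of the path.

How high is the barrier, and where does the step finish? For the energies, values are gas-phase electronic energy, measured from the minimum on the reactant side. The geometries and energies are those of a neural network potential named OrbMol v2. The ring closure has a barrier of 7.5 kcal/mol. For the whole step, the computation yields a reaction energy that comes to -28.0 kcal/mol between the minima at either end. A single initial conformer stands behind the barrier. The potential was fitted to ωB97M-V/def2-TZVPD.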